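Start with what you can read off the drawing: `C[C:8](C)=[N+:7]=[N-:3].CC(=O)OC[C:2]#[C:4]C>>CC(=O)OC[C:2]1=[C:4](C)[C:8](C)(C)[N:7]=[N:3]1`. What sits on the reacting atoms? C8 carries two methyl groups and is double-bonded to N7, which bears the positive formal charge, while N3, at the end of the chain, bears the negative one. On the other partner, C4 carries a methyl group, and C2 carries a methylene group that bears the ester group. And what has to happen? C8-C4 and N3-C2 form, C8-N7 drops to a single bond, C2-C4 drops to a double bond, and a ring of five atoms closes in the product.

The step drawn here, read from left to right, is a 1,3-dipolar cycloaddition of a diazo compound to an alkyne.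

Where does the geometry come from? The saddle point and the minima on both sides were optimised at B3LYP-D3(BJ)/def2-SVP, and each other level you meet here is a single point on those geometries. At the saddle point, the reacting atoms form a ring of five atoms. So you have two open questions. How high is the barrier at each level? And what does the reaction energy come to at each one?

Take the barrier now. Unless something else is named, an energy here is an electronic energy at B3LYP-D3(BJ)/def2-SVP in the gas phase and a barrier is counted from the separated molecules. For this step the calculation gives a barrier that comes to 9.8 kcal/mol in electronic energy above the separated molecules at B3LYP-D3(BJ)/def2-SVP in the gas phase. Turn to the next single point, and you find a barrier that comes to 8.3 kcal/mol in electronic energy above the separated molecules at B3LYP-D3(BJ)/6-31G(d)//B3LYP-D3(BJ)/def2-SVP in the gas phase. And the remaining one? There the step has a barrier that comes to 12.1 kcal/mol in electronic energy above the separated molecules at M06-2X/6-311+G(d,p)//B3LYP-D3(BJ)/def2-SVP in the gas phase.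

Now look at the product side. Your starting value is a -58.7 kcal/mol reaction energy in electronic energy between the separate, relaxed molecules of the two sides at B3LYP-D3(BJ)/def2-SVP in the gas phase. The next single point yields a -61.8 kcal/mol reaction energy in electronic energy between the separate, relaxed molecules of the two sides at B3LYP-D3(BJ)/6-31G(d)//B3LYP-D3(BJ)/def2-SVP in the gas phase. The remaining one brings a -60.4 kcal/mol reaction energy in electronic energy between the separate, relaxed molecules of the two sides at M06-2X/6-311+G(d,p)//B3LYP-D3(BJ)/def2-SVP in the gas phase.

How large is the shift in the barrier, measured from the level of the geometry? Take the levels in the same order. From B3LYP-D3(BJ)/def2-SVP to B3LYP-D3(BJ)/6-31G(d)//B3LYP-D3(BJ)/def2-SVP the barrier, counted from the separated molecules, falls by 1.5 kcal/mol; both barriers are in electronic energy in the gas phase. And for the remaining level, from B3LYP-D3(BJ)/def2-SVP to M06-2X/6-311+G(d,p)//B3LYP-D3(BJ)/def2-SVP the barrier, counted from the separated molecules, rises by 2.3 kcal/mol; both barriers are in electronic energy in the gas phase.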